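On seeing `C/[N:2]=[CH:9]/[O:5][c:6]1ncc(C2CCCC2)cn1>>C[N:2]([CH:9]=[O:5])[c:6]1ncc(C2CCCC2)cn1`, the forecaster thought of the pyrimidine ring moving from oxygen to nitrogen. As drawn, from left to right, this step is a Chapman rearrangement.

What the drawing gives me: the ring is tied through C6 to O5, and C6 is bonded to both ring nitrogens. The cyclopentyl group stands on the ring carbon opposite C6. C9 carries one hydrogen, is singly bonded to O5 and is doubly bonded to N2, and N2 bears a methyl group. As drawn, C6-N2 forms and C6-O5 breaks, O5-C9 rises to a double bond and C9-N2 drops to a single bond.

The forecaster reasoned that the lone pair on N2 should attack C6 while C6-O5 is cleaved. It pictured C6 partly bonded to both the incoming nitrogen and the departing oxygen, with negative charge pushed into the ring. The forecaster judged the carbon between the two ring nitrogens to be strongly electron-poor. That carbon should welcome the nucleophile and should stabilize the charge in the ring. The methyl group was thought to make N2 a somewhat better nucleophile. The forecaster assumed that the cyclopentyl group would hardly matter. The closed arrangement of N2, C9, O5 and C6 should be geometrically awkward, and the nitrogen lone pair would have to bend toward C6. The forecaster expected this awkwardness to push the barrier up, and it expected the doubly activated ring to bring the barrier down. Since the ring carbon is so activated, the forecaster expected two partial bonds of comparable length, with C6-N2 slightly longer than C6-O5. The product should be considerably more stable than the reactant. The forecaster concluded that this stability and the near-symmetric partial bonding should place the transition state centrally.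

Now to the calculation. Unless something else is named, barriers are counted from the minimum at the reactant end of the path and given in electronic energy, in the gas phase, at ωB97M-V/def2-TZVP//B3LYP-D3(BJ)/def2-SVP. The climb comes out as a barrier of 36.7 kcal/mol above the minimum at the reactant end of the path, in electronic energy at ωB97M-V/def2-TZVP//B3LYP-D3(BJ)/def2-SVP in the gas phase. The blind forecast of 28.0 kcal/mol for the barrier in electronic energy above the minimum at the reactant end of the path at ωB97M-V/def2-TZVP//B3LYP-D3(BJ)/def2-SVP in the gas phase turned out 8.7 kcal/mol too low. For the whole step the calculation has a reaction energy that comes to -16.1 kcal/mol between the minima at the two ends of the path, in electronic energy at ωB97M-V/def2-TZVP//B3LYP-D3(BJ)/def2-SVP in the gas phase.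

Next, the geometry. The reactant has a C6-O5 distance of 1.38 Å at the reactant end of the path. The optimised saddle point has a C6-O5 distance of 1.67 Å at the transition state. The forecast of 1.80 Å for C6-O5 turned out 0.13 Å too long, which counts as a hit. The same structure has a C6-N2 distance of 1.80 Å. On the nitrogen side, the forecast of 1.90 Å for C6-N2 turned out 0.10 Å too long, which counts as a hit. The product has a C6-N2 distance of 1.40 Å at the product end of the path.

For the electronic side of things, bond orders are Wiberg bond orders in the IAO basis and charges are IAO charges, at B3LYP-D3(BJ)/def2-SVP. The oxygen carries -0.31 e on O5 at the reactant end of the path and then -0.37 e on O5 at the transition state. The nitrogen carries -0.32 e on N2 at the reactant end of the path and then -0.21 e on N2 at the transition state.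

How far have the bonds come at the saddle point? The calculation has a C6-N2 bond order of 0.51 and a C6-O5 bond order of 0.57. Around C9 the computed structure has an O5-C9 bond order of 1.29 and a C9-N2 bond order of 1.60. C6-N2 stands at 47% of its change in bond order, and C6-O5 stands at 40% of its change in bond order. The two forming and breaking bonds have made 43% of their change in bond order on average. On the look of the saddle point, the blind forecast that the transition state would be central holds: the transition state is central.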